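Which bonds have to be made and broken in `[H]/N=[C:6](\N)[C:5](=C)[CH2:9][O:2]O>>C=[C:5]=[CH2:9].[H]/N=[C:6](\N)[O:2]O`? C6-O2 forms, C6-C5 and C9-O2 break, and C9-C5 rises to a double bond. The oxygen O2 keeps its second oxygen and passes from C9 to C6. The carbons C5 and C9 end up in a separate molecule with two double bonds in a row.

What has to be known about the structures behind any number here? The saddle point and the minima on both sides were optimised at B3LYP-D3(BJ)/def2-SVP in the gas phase, and every other level named below is a single point on those structures. At the saddle point the reacting atoms C6, C5, C9 and O2 form a ring of four atoms.

Two questions stay open. How high is the barrier to this passage of oxygen? And how far does that number differ from one level to another?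

A sceptic wants the convention fixed before any energy: barriers are counted from the minimum at the reactant end of the path; unless something else is named they are given in electronic energy, in the gas phase, at B3LYP-D3(BJ)/def2-SVP. For the height of the passage, the calculation gives a barrier of 88.2 kcal/mol in electronic energy above the minimum at the reactant end of the path at B3LYP-D3(BJ)/def2-SVP in the gas phase. The step also carries a reaction energy in electronic energy between the minima at the two ends of the path at B3LYP-D3(BJ)/def2-SVP in the gas phase that comes to 25.6 kcal/mol.

What happens to these numbers at B3LYP/def2-SVP, which keeps the basis set? The barrier there is computed as a barrier of 88.5 kcal/mol in electronic energy above the minimum at the reactant end of the path at B3LYP/def2-SVP//B3LYP-D3(BJ)/def2-SVP in the gas phase. For the two ends of the step there is a reaction energy in electronic energy between the minima at the two ends of the path at B3LYP/def2-SVP//B3LYP-D3(BJ)/def2-SVP in the gas phase that comes to 24.0 kcal/mol. How large is the shift? In electronic energy in the gas phase, the change from B3LYP-D3(BJ)/def2-SVP to B3LYP/def2-SVP//B3LYP-D3(BJ)/def2-SVP moves the barrier, counted from the minimum at the reactant end of the path, by 0.2 kcal/mol, which counts as about the same.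

What of M06-2X/def2-TZVP, where functional and basis set both change? The calculation now yields a barrier of 93.8 kcal/mol in electronic energy above the minimum at the reactant end of the path at M06-2X/def2-TZVP//B3LYP-D3(BJ)/def2-SVP in the gas phase. The ends of the step are separated by a reaction energy in electronic energy between the minima at the two ends of the path at M06-2X/def2-TZVP//B3LYP-D3(BJ)/def2-SVP in the gas phase that comes to 23.8 kcal/mol. The shift has to be stated too: in electronic energy in the gas phase, the change from B3LYP-D3(BJ)/def2-SVP to M06-2X/def2-TZVP//B3LYP-D3(BJ)/def2-SVP raises the barrier, counted from the minimum at the reactant end of the path, by 5.5 kcal/mol.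

One level remains to be questioned. On the same structures it returns a barrier of 91.3 kcal/mol in electronic energy above the minimum at the reactant end of the path at ωB97M-V/def2-TZVP//B3LYP-D3(BJ)/def2-SVP in the gas phase. The step then has a reaction energy in electronic energy between the minima at the two ends of the path at ωB97M-V/def2-TZVP//B3LYP-D3(BJ)/def2-SVP in the gas phase that comes to 24.0 kcal/mol. And the shift at this last stop? In electronic energy in the gas phase, the change from B3LYP-D3(BJ)/def2-SVP to ωB97M-V/def2-TZVP//B3LYP-D3(BJ)/def2-SVP raises the barrier, counted from the minimum at the reactant end of the path, by 3.1 kcal/mol.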